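In the step `[N-:5]=[N+:4]=[O:2].C[Si](C)(C)C[C:3]#[CH:7]>>C[Si](C)(C)C[c:3]1[o:2][n:4][n:5][cH:7]1`, the alkyne carbon C7 carries one hydrogen, and the alkyne carbon C3 carries a methylene group, which joins it to a silicon atom bearing three methyl groups. The step drawn here, read from left to right, is a 1,3-dipolar cycloaddition of nitrous oxide to an alkyne. Nitrous oxide, drawn as `[N-:5]=[N+:4]=[O:2]`, is a chain of three atoms with O2 at one end, N5 at the other and N4 in the centre; N4 carries a formal positive charge and N5 a formal negative charge. The alkyne `C[Si](C)(C)C[C:3]#[CH:7]` has its triple bond between C3 and C7. Two bonds form: O2-C3, at the alkyne carbon with the methylene group, and N5-C7, at the carbon with the hydrogen. O2-N4 drops to a single bond. The product `C[Si](C)(C)C[c:3]1[o:2][n:4][n:5][cH:7]1` has C3-C7 as a double bond in a new five-membered ring of O2, N4, N5, C7 and C3, and it carries no formal charges. Geometries from B3LYP-D3(BJ)/def2-SVP; on them electronic energies in the gas phase, barriers from the separated molecules. +3.5 kcal/mol: by so much this step's barrier moves from B3LYP-D3(BJ)/def2-SVP, 21.8 kcal/mol, to B3LYP-D3(BJ)/def2-TZVP, 25.3 kcal/mol. In its class the 119 steps computed alike have a median move of +3.2 kcal/mol; eight of ten of those steps lie between +2.9 kcal/mol and +3.5 kcal/mol: this step lies at the upper edge of that span. The B3LYP-D3(BJ)/def2-TZVP barrier of a next step computed alike is estimated from its B3LYP-D3(BJ)/def2-SVP barrier by adding the class's median, and 0.3 kcal/mol is the allowance: eight of ten or more of the steps counted came within the allowance. With nothing added this step's barriers at B3LYP-D3(BJ)/def2-SVP and at B3LYP-D3(BJ)/def2-TZVP lie 3.5 kcal/mol apart; after the median is added the sum, 25.0 kcal/mol, stands 0.3 kcal/mol away, within the allowance. This step is one of the 119 steps counted.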